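In `C[Si:3]Cl.Clc1ccccc1[SiH3:5]>>C[Si@@H:3](Cl)[SiH2:5]c1ccccc1Cl` two new bonds have to be made, Si3-Si5 and Si3-H5, and one has to be broken, Si5-H5. Si3 carries a methyl group and a chlorine atom. Si5 carries a benzene ring and three hydrogen atoms, H5 among them, and the ring bears a second chlorine atom on the carbon next to the one bonded to Si5. In the product Si3 holds four substituents: the methyl group, its chlorine atom, Si5 and the former H5. As drawn, from left to right, this step is an insertion of a silylene into the Si-H bond of a hydrosilane. The silylene in this step bears a chlorine atom on its silicon.

A single saddle point lies between these structures, and several numbers can be called its barrier. How high is it in electronic energy? Where does it stand as each further term of the energy enters? And from which starting point is the count to run?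

For the reference value, the level is ωB97M-V/def2-TZVP//B3LYP-D3(BJ)/def2-SVP in the gas phase, the energies are given in electronic energy and a barrier is counted from the separated molecules, unless something else is named. The saddle point of this step stands at a barrier of 5.0 kcal/mol in electronic energy above the separated molecules at ωB97M-V/def2-TZVP//B3LYP-D3(BJ)/def2-SVP in the gas phase. Next comes zero-point energy, which places it at a barrier of 5.8 kcal/mol in electronic energy with zero-point energy above the separated molecules at ωB97M-V/def2-TZVP//B3LYP-D3(BJ)/def2-SVP in the gas phase. The enthalpy count arrives at a barrier of 5.3 kcal/mol in enthalpy above the separated molecules at ωB97M-V/def2-TZVP//B3LYP-D3(BJ)/def2-SVP in the gas phase.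

Free energy is the next kind on the way. Going from electronic energy to free energy (harmonic, 1 atm) at B3LYP-D3(BJ)/def2-SVP in the gas phase raises the barrier, counted from the separated molecules, by 13.1 kcal/mol. The harmonic treatment comes to a barrier of 18.1 kcal/mol in free energy (harmonic, 1 atm) above the separated molecules at ωB97M-V/def2-TZVP//B3LYP-D3(BJ)/def2-SVP in the gas phase. Treating the low modes after Grimme gives a barrier of 19.3 kcal/mol in free energy (low modes after Grimme, 1 atm) above the separated molecules at ωB97M-V/def2-TZVP//B3LYP-D3(BJ)/def2-SVP in the gas phase.

A standard state is the reference concentration at which the free energy of a dissolved species is counted. The harmonic treatment on that footing gives a barrier of 16.2 kcal/mol in free energy (harmonic, 1 M) above the separated molecules at ωB97M-V/def2-TZVP//B3LYP-D3(BJ)/def2-SVP in the gas phase. The low modes after Grimme, on the same footing, give a barrier of 17.4 kcal/mol in free energy (low modes after Grimme, 1 M) above the separated molecules at ωB97M-V/def2-TZVP//B3LYP-D3(BJ)/def2-SVP in the gas phase.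

Up to here every count has started from the separated molecules. The count can also start from the complex of the two partners, the minimum at the reactant end of the path. Measured from there, the calculation has a barrier of 12.5 kcal/mol in electronic energy above the complex of the two partners at ωB97M-V/def2-TZVP//B3LYP-D3(BJ)/def2-SVP in the gas phase. The free-energy counterpart is a barrier of 13.0 kcal/mol in free energy (low modes after Grimme, 1 M) above the complex of the two partners at ωB97M-V/def2-TZVP//B3LYP-D3(BJ)/def2-SVP in the gas phase. Counted from the complex of the two partners the barrier in electronic energy at B3LYP-D3(BJ)/def2-SVP in the gas phase is 11.8 kcal/mol higher than counted from the separated molecules. Keep basis-set superposition in mind: with a double-zeta basis, partners that sit close use each other's basis functions, so the complex and the saddle point both come out a few kcal/mol too low relative to the separated molecules.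

The step has a reaction energy of -36.3 kcal/mol in electronic energy between the minima at the two ends of the path at ωB97M-V/def2-TZVP//B3LYP-D3(BJ)/def2-SVP in the gas phase. The path has a reaction energy of -34.7 kcal/mol in electronic energy between the minima at the two ends of the path at B3LYP-D3(BJ)/def2-SVP in the gas phase.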